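`CC(=O)[N-:8]/[N+:2](C)=[N:3]/C.C[Se][CH:7]=[CH2:4]`

An acetyl group on N8, a methyl group on N2 and a methyl group on N3 are the substituents of the three-nitrogen chain in the azimine `CC(=O)[N-:8]/[N+:2](C)=[N:3]/C`, and a methylselanyl group on C7 is the one substituent of the alkene `C[Se][CH:7]=[CH2:4]`, whose other carbon, C4, is a bare methylene. The whole step is drawn as `CC(=O)[N-:8]/[N+:2](C)=[N:3]/C.C[Se][CH:7]=[CH2:4]>>C[Se][C@@H:7]1[N:8](C(C)=O)[N:2](C)[N:3](C)[CH2:4]1`. As drawn, from left to right, this step is a 1,3-dipolar cycloaddition of an azimine to an alkene.

In the azimine, formal charges are drawn on two neighbouring nitrogens: N8 carries the negative charge and N2 the positive one, while N3, bound to N2 by the double bond, is formally neutral. N8 is attached to the carbonyl carbon of the acetyl group, and N3 is the other terminal atom of the chain. In the alkene, C7 bears the selenium atom and one hydrogen, and C4 bears two hydrogens. The selenium atom carries a methyl group of its own.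

Four bonds of the drawing change. N3-C4 forms and N8-C7 forms: the acetyl-bearing nitrogen is linked to the selenium-bearing carbon, and the methyl-bearing terminal nitrogen to the methylene carbon. N3-N2 drops to a single bond, and C4-C7 drops to a single bond. The product holds a new saturated ring of five atoms, three nitrogens in a row and two carbons, with no formal charge on any atom. Its C7 is a stereocentre, bearing selenium and hydrogen, and is drawn in one configuration.

Barriers from the separated molecules, in electronic energy, in the gas phase, on geometries optimised at B3LYP-D3(BJ)/def2-SVP. The transition state computed for this step is the exo one. 5.7 kcal/mol at B3LYP-D3(BJ)/def2-SVP, 11.7 kcal/mol at B3LYP-D3(BJ)/def2-TZVP: this step's barrier moves by +6.0 kcal/mol between the two. Of its class 154 steps are computed alike: for them that move has a median of +6.4 kcal/mol, and eight of ten lie between +4.5 kcal/mol and +7.8 kcal/mol: this step lies inside that span. A next step of this class computed alike: its barrier at B3LYP-D3(BJ)/def2-SVP plus the class's median, give or take 1.9 kcal/mol, is what to expect at B3LYP-D3(BJ)/def2-TZVP: it held in eight of ten or more of these steps. For this step the sum is 12.1 kcal/mol and the barrier at B3LYP-D3(BJ)/def2-TZVP 11.7 kcal/mol: 0.4 kcal/mol apart, within the allowance.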